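The bonds to make and break carry their atom labels in the drawn reaction: `CC(C)C[CH2:6][CH2:9][S@@+:3](C)[CH2-:2]>>C[S:3][CH3:2].CC(C)C[CH:6]=[CH2:9]`. As drawn, from left to right, this step is an alpha',beta elimination of a free sulfonium ylide over five centres, the ylide carbon taking the beta hydrogen, giving an alkene and a sulfide. H6-C2 is the new bond on the product side; H6-C6 and C9-S3 are gone from it, and C6-C9 rises to a double bond. The reactant `[CH2-:2][S@+:3](C)[CH2:9][CH2:6]CC(C)C` is one molecule, a sulfonium ylide: S3 carries the positive charge and C2, a methylene end, carries the negative one. Sulfur is drawn as a stereocentre there. C9 and C6 are two methylene carbons of the open chain, and past C6 the chain ends in an isobutyl group. The product side holds two neutral molecules. The sulfide `C[S:3][CH3:2]` is dimethyl sulfide, in which C2, with the former H6 on it, is a methyl group on S3. The alkene `[CH2:9]=[CH:6]CC(C)C` has its double bond at the chain end, with C9 as the methylene end. Neither product has a stereocentre. Energies, geometries and harmonic frequencies alike come from B3LYP-D3(BJ)/def2-SVP, gas phase; in this class one molecule becomes two; for both reaction energies the reactant side's energy is taken off the product side's: a difference between the separate, relaxed molecules of the two sides; each species counts as an ideal gas at 1 atm, 298.15 K. This step's reaction energy is -31.3 kcal/mol in electronic energy and -44.4 kcal/mol in free energy: a correction of -13.1 kcal/mol. -12.0 kcal/mol is the entropy term by itself: splitting one molecule into two trades vibration for translation and rotation; the rest of the correction, -1.1 kcal/mol, is zero-point energy and thermal enthalpy. Class aside, over 8,144 computed steps in which one molecule becomes two, none larger than 24 non-hydrogen atoms, the middle one of the corrections is -15.1 kcal/mol; four in five stay between -17.1 kcal/mol and -13.3 kcal/mol; for a step whose class is not counted, that gives: electronic reaction energy less 15.1 kcal/mol, margin 2.0 kcal/mol. That margin comes from the steps counted, most of which lose a small molecule, and does not hold for every class: many steps that split a molecule take off about 18 kcal/mol. Among 50 counted steps of this class the median correction is -12.9 kcal/mol; -13.6 kcal/mol to -11.8 kcal/mol holds four in five; this step's own correction lies inside that range. Knowing the class sharpens the estimate: take 12.9 kcal/mol off the electronic reaction energy of a further step to reach the one in free energy, margin 1.1 kcal/mol, that range's farthest reach from its median; such a margin covers the correction alone and says nothing of how accurate either reaction energy is. For this step the coarser estimate is -46.4 kcal/mol, the computed value -44.4 kcal/mol: 2.0 kcal/mol away, inside the coarser rule's margin of 2.0 kcal/mol. With the class known, -31.3 kcal/mol less 12.9 kcal/mol comes to -44.2 kcal/mol, which leaves 0.2 kcal/mol to the computed -44.4 kcal/mol, inside the class's margin of 1.1 kcal/mol; here the class's rule comes nearer.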